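`CC[CH:3]=[N+:1]=[N-:8].COC(=O)C[C:9]#[CH:6]>>CC[C@@H:3]1[N:1]=[N:8][CH:6]=[C:9]1CC(=O)OC`

`C[CH:3]=[N+:1]=[N-:8].COC(=O)C[C:9]#[CH:6]>>COC(=O)C[C:9]1=[CH:6][N:8]=[N:1][C@@H:3]1C`

As drawn, from left to right, either reaction is a 1,3-dipolar cycloaddition of a diazo compound to an alkyne.

The ethyl member and the methyl member share the same alkyne partner and the same pattern of bonding. The alkyne is terminal: C6 carries a hydrogen, and C9 carries a methylene group that leads on to a methyl ester. The other partner is a diazo compound, in which C3 bears one hydrogen and one alkyl group and is bonded to the central nitrogen N1, which is bonded in turn to the terminal nitrogen N8. Two bonds form, C3-C9 and N8-C6, and no bond breaks as drawn. C3-N1 drops to a single bond, and the C9-C6 triple bond becomes a double bond. The one group that is changed is the alkyl group on C3: the ethyl member carries an ethyl group there, the methyl member a methyl group. That group sits directly on an atom that gains a bond. Each product is a five-membered ring of C3, N1, N8, C6 and C9, with one double bond between the two nitrogens and another between C6 and C9. C3 is the one saturated ring atom and holds the alkyl group and a hydrogen, while C9 holds the side chain with the ester group.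

The geometries come from B3LYP-D3(BJ)/def2-SVP for both kinds of energy, the harmonic frequencies from the same level; the barriers are told at B3LYP-D3(BJ)/def2-SVP, in the gas phase, all of them; the zero of both barriers is the separated molecules; which barrier is the lower is said only for gaps over 1.0 kcal/mol; the zero-point-corrected energy is the electronic energy plus the zero-point energy of the harmonic vibrations. The ethyl member comes to a barrier of 10.5 kcal/mol in electronic energy, the methyl member to one of 9.4 kcal/mol; between the two lies a gap of 1.1 kcal/mol, the methyl member being the lower. For the ethyl member the barrier in the zero-point-corrected energy is 12.0 kcal/mol, for the methyl member it is 11.1 kcal/mol; at 0.9 kcal/mol apart the two are too close to call. The change from electronic energy to the zero-point-corrected energy moves the ethyl member's barrier by +1.5 kcal/mol and the methyl member's by +1.7 kcal/mol; the gap, the methyl member's barrier less the ethyl member's, goes from -1.1 kcal/mol to -0.9 kcal/mol: a move of 0.2 kcal/mol. With 327 pairs of 313 reactions of this class counted, the median size of a barrier's move is 1.1 kcal/mol, that of a gap's move 0.2 kcal/mol; 0.3 kcal/mol or less holds for eight of ten gaps; of the 226 pairs whose gap is called in electronic energy, the order is kept in the zero-point-corrected energy by 219, turned round by none and too close to call for 7; the count holds this pair too. If a further pair of this class is in question, the gap in electronic energy stands for the gap in the zero-point-corrected energy, give or take 0.3 kcal/mol in eight cases of ten; the barriers themselves move at least twice as far: 1.1 kcal/mol in the median against 0.2 kcal/mol; the 0.3 kcal/mol comes from the spread of the gaps' moves and holds nothing of the error of the harmonic treatment. Worked on this pair: a move of 0.2 kcal/mol, within the 0.3 kcal/mol that eight of ten keep; the order of the two is called in electronic energy and too close to call in the zero-point-corrected energy.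

How often such an estimate holds was counted on some computed cases of the class; for further cases it may hold less often.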